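On seeing the two structures, the forecaster thought of a dipole adding across a triple bond to close a ring. The drawn reaction is `c1ccc([N+:6](=[CH2:7])[O-:2])cc1.C[C:8]#[C:3]Br>>C[C:8]1=[C:3](Br)[CH2:7][N:6](c2ccccc2)[O:2]1`, and partner A is `[CH2:7]=[N+:6]([O-:2])c1ccccc1`, which bears O2, N6 and C7, and partner B is `C[C:8]#[C:3]Br`, which bears C3 and C8. Two new bonds must appear, C7-C3 and O2-C8, and the drawn product `CC1=C(Br)CN(c2ccccc2)O1` holds them in a ring of five atoms.

How would the two new bonds compare at the saddle point? The forecaster mistook the carbon end of the dipole for the more nucleophilic terminus toward the triple bond; in a nitrone such as this, that terminus is the oxygen. It reasoned that the bromine should pull electron density inductively and polarise the triple bond toward attack at the carbon that bears it. The carbon-carbon contact was therefore expected to be the tighter one, and the oxygen-carbon contact was expected to stay noticeably longer.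

How high should the climb be? The forecaster argued that the phenyl group on nitrogen should stabilise the dipole. It reasoned that the triple bond lacks a strong acceptor group, so the climb from the complex should not be an easy one. The forecaster thought that ordering the two molecules for ring closure would cost entropy as well.

Where along the path should the saddle point lie? The forecaster reasoned that an unactivated triple bond and a strongly exergonic ring closure should balance each other, so that the transition state would be central.

Now the calculation, beginning with the geometry. In the optimised path the path has a single stage, and at its saddle point the reacting atoms form a ring of five atoms. The carbon-carbon contact comes out as C7-C3 measuring 2.22 Å at the transition state. On this distance, the forecast of 2.20 Å for C7-C3 is 0.02 Å shorter than the calculated value and counts as a hit.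

The other contact is the one from oxygen. The optimised saddle point has O2-C8 measuring 2.28 Å. The forecast of 2.50 Å for O2-C8 is 0.22 Å longer than the calculated value. For scale, the ring once closed shows C7-C3 measuring 1.50 Å at the product end of the path and O2-C8 measuring 1.37 Å.

What do the two molecules pay to reach this geometry? A convention is needed for the energies: unless something else is named, an energy here is a free energy (harmonic, 1 atm) at ωB97M-V/def2-TZVP on geometries from B3LYP-D3(BJ)/def2-SVP in the gas phase, and a barrier is counted from the complex of the two partners. Bending each molecule into shape has its own price, and the electronic distortion energy of partner B at B3LYP-D3(BJ)/def2-SVP in the gas phase, 10.1 kcal/mol, is larger than that of partner A, 7.4 kcal/mol.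

How high is the free-energy climb, and how does it depend on the functional? With the geometries kept fixed, keeping the structures of the saddle point and of the minima on both sides as B3LYP-D3(BJ)/def2-SVP gave them, the barrier in free energy (harmonic, 1 atm) above the complex of the two partners in the gas phase is 15.1 kcal/mol at B3LYP-D3(BJ)/def2-SVP, 13.4 kcal/mol at B3LYP/6-31G(d), 13.9 kcal/mol at B3LYP-D3(BJ)/6-31G(d), 18.0 kcal/mol at ωB97X-D/def2-SVP and 17.8 kcal/mol at ωB97M-V/def2-TZVP. As to the height, the blind forecast of 22.0 kcal/mol for the barrier in free energy (harmonic, 1 atm) above the complex of the two partners at ωB97M-V/def2-TZVP//B3LYP-D3(BJ)/def2-SVP in the gas phase lies 4.2 kcal/mol over the calculated value. Beyond the saddle point the ring closure ends with a reaction energy of -47.7 kcal/mol in free energy (harmonic, 1 atm) between the minima at the two ends of the path at ωB97M-V/def2-TZVP//B3LYP-D3(BJ)/def2-SVP in the gas phase.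

How far have the bonds come at the saddle point? A word on the measures: the bond orders are of Wiberg's kind, in the IAO basis and the charges are IAO charges, at B3LYP-D3(BJ)/def2-SVP. For the carbon-carbon bond, C7-C3 stands at 30% of its change in bond order at the transition state, and for the bond from oxygen, O2-C8 stands at 22% of its change in bond order. Inside the two molecules the computed structure keeps a bond order of 2.47 for C3-C8 and a bond order of 1.40 for C7-N6. Over both new bonds, on average the two forming bonds stand at 26% of their change in bond order. Regarding the place of the saddle point on the path, the blind forecast that the transition state would be central does not hold: the saddle point is early.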